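The forecaster could see the structures, the bonds that change, the level and the medium, and it could see no number of the calculation. The reaction as drawn runs `O=C1CC[N+:6](=[CH2:1])[N-:9]1.C/[CH:2]=[CH:8]\C=O>>C[C@H:2]1[N:9]2C(=O)CC[N:6]2[CH2:1][C@H:8]1C=O`.

As drawn, from left to right, this step is a 1,3-dipolar cycloaddition of an azomethine imine to an alkene.

Of the two reacting molecules, partner A is `[CH2:1]=[N+:6]1CCC(=O)[N-:9]1`, which bears C1, N6 and N9, and partner B is `C/[CH:2]=[CH:8]\C=O`, which bears C2 and C8. C1 is a methylene carbon doubly bonded to N6, which bears the formal positive charge. N6 is also bonded to N9, which bears the formal negative charge. The ring of partner A is five-membered and holds both nitrogens, a carbonyl group and two methylene groups. C2 and C8 are the two carbons of the double bond of partner B. C2 carries a methyl group, C8 carries a formyl group, and these two groups stand cis. Two bonds form: C1-C8 and N9-C2. C1-N6 drops to a single bond, and C8-C2 drops to a single bond as well. The product is a bicycle of two five-membered rings that share the nitrogen-nitrogen bond. The path in question has an exo transition state, with formyl as the reference group, and it is s-trans at the carbonyl group on C8.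

The forecaster reasoned that N9 would be the nucleophilic end of the dipole. It thought of C2 as the carbon beta to the carbonyl and expected it to be the electrophilic site of partner B. The forecaster expected the methyl group on C2 to encumber the N9-C2 contact in the exo, s-trans arrangement. The forecaster judged that the methylene carbon C1 would reach C8 with less hindrance. It expected that C1-C8 would be the shorter forming bond at the transition state and that N9-C2 would be the longer. For the barrier, the forecaster reasoned that partner A would be a reactive dipole and that partner B would be a good acceptor. It reasoned that the methyl group on the cis alkene would take back part of that activation and that it would add a cost of its own. From these opposed effects the forecaster inferred a figure for the barrier above the complex of the two partners. It pictured both forming bonds still stretched beyond their final lengths and the ring already organised; it concluded that the transition state would be central.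

The optimised saddle point has a C1-C8 distance of 2.23 Å at the transition state; the forecast of 2.20 Å for C1-C8 is 0.03 Å shorter than the calculated value and counts as a hit. The same structure holds an N9-C2 distance of 2.12 Å. The forecast of 2.45 Å for N9-C2 is 0.33 Å longer than the calculated value. The path ends with a C1-C8 distance of 1.55 Å at the product end of the path and an N9-C2 distance of 1.45 Å.

How far have the two forming bonds come? Here by bond order is meant the Wiberg bond order in the IAO basis, by charge the IAO charge, at B3LYP-D3(BJ)/def2-SVP. The saddle point carries a bond order of 0.34 for C1-C8 at the transition state and a bond order of 0.36 for N9-C2. C1-C8 has made 35% of its change in bond order, and N9-C2 has made 37% of its change in bond order. On average the two forming bonds stand at 36% of their change in bond order. The two forming bonds share a synchronicity of 0.97 at the transition state. The blind forecast that the transition state would be central does not hold: this is an early transition state. At the transition state, N9-C2 and C1-C8 are about equally far along, and the path has a single stage. Of the two drawn double bonds, the saddle point retains a bond order of 1.40 for C1-N6 at the transition state and a bond order of 1.40 for C8-C2.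

The charges come next, atom by atom. The methylene carbon C1 shows a charge of -0.19 e on C1 at the reactant end of the path and a charge of -0.15 e on C1 at the transition state. The ring nitrogen N9 shows a charge of -0.36 e on N9 at the reactant end of the path and a charge of -0.29 e on N9 at the transition state. Over the whole of each molecule, partner A has given up 0.06 e of charge at the transition state, and partner B has taken up 0.06 e of charge at the transition state.

Turning to energies, the level is M06-2X/def2-TZVP//B3LYP-D3(BJ)/def2-SVP in the gas phase, the energies are given in electronic energy and a barrier is counted from the complex of the two partners, unless something else is named. Between the frontier orbitals of the two partners, the gap from the HOMO of partner B to the LUMO of partner A at B3LYP-D3(BJ)/def2-SVP, 5.2 eV, is larger than the gap from the HOMO of partner A to the LUMO of partner B at B3LYP-D3(BJ)/def2-SVP, 4.5 eV. Reaching the saddle point means deforming both molecules. The electronic distortion energy of partner B at B3LYP-D3(BJ)/def2-SVP in the gas phase, 9.8 kcal/mol, is smaller than that of partner A, 13.3 kcal/mol. Against that cost stands an electronic interaction energy of -21.7 kcal/mol between the two distorted partners at the transition state at B3LYP-D3(BJ)/def2-SVP in the gas phase. Across the whole path comes a -26.2 kcal/mol reaction energy at M06-2X/def2-TZVP//B3LYP-D3(BJ)/def2-SVP in the gas phase, in electronic energy, between the minima at the two ends of the path. The height of the step is a barrier of 17.7 kcal/mol at M06-2X/def2-TZVP//B3LYP-D3(BJ)/def2-SVP in the gas phase, in electronic energy, above the complex of the two partners. The blind forecast of 13.0 kcal/mol for the barrier in electronic energy above the complex of the two partners at M06-2X/def2-TZVP//B3LYP-D3(BJ)/def2-SVP in the gas phase lies 4.7 kcal/mol under the calculated value.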